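`CC(C)(C)[CH:6]=[C:4]=O.BrC=[C:8]=[O:9]`

C6-C8 and C4-O9 are the two new bonds in `CC(C)(C)[CH:6]=[C:4]=O.BrC=[C:8]=[O:9]>>CC(C)(C)[C@H:6]1[C:4](=O)[O:9]/[C:8]1=C/Br`. As drawn, from left to right, this step is a [2+2] cycloaddition of two ketenes to a 4-alkylidene beta-lactone (the diketene type). C6-C4 drops to a single bond, and C8-O9 drops to a single bond. The left side holds two separate ketenes. One of them, `CC(C)(C)[CH:6]=[C:4]=O`, is tert-butylketene: C4 is its central ketene carbon, and C6 is its terminal carbon, which bears the tert-butyl group and a hydrogen. The other, `[O:9]=[C:8]=CBr`, is bromoketene: C8 is its central ketene carbon, O9 is the oxygen on C8, and the bromine stands on the unlabelled terminal carbon. The right side holds one molecule, `CC(C)(C)[C@H:6]1[C:4](=O)[O:9]/[C:8]1=C/Br`, with a four-membered ring of three carbons and one oxygen. O9 is the ring oxygen of the lactone and comes from the bromoketene, whereas the carbonyl oxygen on C4 comes from the tert-butylketene. The bromine-bearing carbon now stands outside the ring as the alkylidene carbon on C8. In the product, C6 is a stereocentre, drawn with one configuration, and the exocyclic double bond at C8 is drawn with one defined geometry. The two reaction energies told here are taken between the separate, relaxed molecules of the two sides, as the product side's energy less the reactant side's; throughout this class two molecules become one; the level is B3LYP-D3(BJ)/def2-SVP in the gas phase, for geometries and harmonic frequencies too; each species counts as an ideal gas at 1 atm, 298.15 K. This step's reaction energy: -35.0 kcal/mol in electronic energy, -16.8 kcal/mol in free energy; the correction is +18.2 kcal/mol. Two molecules end as one, so free motion has turned into vibration: the entropy term alone comes to +15.0 kcal/mol; beside the entropy term stands +3.2 kcal/mol of zero-point energy and thermal enthalpy. Taking every class together, over 22,021 computed steps in which two molecules become one, none larger than 28 non-hydrogen atoms, the middle one of the corrections is +18.1 kcal/mol; four in five stay between +16.1 kcal/mol and +19.7 kcal/mol; for a similar step of a class not counted here: add 18.1 kcal/mol to its electronic reaction energy; margin 2.0 kcal/mol. That count is mostly of cycloadditions, though, and a whole class of any kind can lie outside its margin, often at about 15 kcal/mol. +17.4 kcal/mol is the median correction of 134 counted steps of this one class; four in five of them lie from +16.9 kcal/mol to +18.1 kcal/mol; this step lies over that range. The reaction energy in free energy of a further step of this class is estimated by its electronic reaction energy plus 17.4 kcal/mol, the margin being 0.7 kcal/mol (how far that range reaches from its median); the margins told here describe the correction's spread, not the reaction energy's accuracy. On this step the coarser rule gives -16.9 kcal/mol against -16.8 kcal/mol computed: 0.1 kcal/mol apart, inside the coarser rule's margin of 2.0 kcal/mol. With the class's median instead, -35.0 kcal/mol plus 17.4 kcal/mol makes -17.6 kcal/mol, 0.8 kcal/mol away from the computed -16.8 kcal/mol, outside the class's margin of 0.7 kcal/mol; here the coarser rule comes nearer.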